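Read the drawing for what sits around the reacting atoms: `c1cccc(c1)N[C@@H]1CN[C@@H]([CH2:1]1)C(N1CSCC1)=O.c1c2c(C([N:2]([O:9])C2=O)=O)ccc1>>c1cc(N[C@H]2[CH:1][C@H](NC2)C(=O)N2CSCC2)ccc1.c12c(C([N:2](C2=O)[OH:9])=O)cccc1`. C1 is a ring methylene of the pyrrolidine, joined on one side to the carbon that carries the amide carbonyl and on the other to the carbon that carries the anilino nitrogen. H1 is one of its two hydrogens. O9 sits on N2 of the phthalimide oxyl, and two carbonyl groups flank N2. C1-H1 breaks and H1-O9 forms.

In kind, the step is a hydrogen atom transfer to the phthalimide N-oxyl radical.

The forecaster was given the structures, the changing bonds, the method and what was asked, and no number. The forecaster reasoned that the carbon radical left at C1 would be a plain secondary alkyl radical. The forecaster argued that the ring nitrogen, the amide and the anilino group were all one atom away from C1 and would give the spin no real help. The forecaster judged the carbon-hydrogen bond to be strong and the new oxygen-hydrogen bond to be distinctly weaker. It reasoned that a step costing energy should have a somewhat late transition state, with the hydrogen a little closer to O9 than to C1. The forecaster expected the barrier to be the cost of the step plus an intrinsic part, at the level of an oxyl radical taking hydrogen from an unactivated secondary carbon.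

For comparison, the optimised structures on either side have C1-H1 measuring 1.09 Å at the reactant end of the path and H1-O9 at 0.98 Å at the path's end. The calculation places the moving hydrogen with 1.20 Å for H1-O9 and 1.34 Å for C1-H1 at the saddle. The guess of 1.18 Å for H1-O9 ended up 0.02 Å too short. The forecast of 1.32 Å for C1-H1 was 0.02 Å too short. On the oxyl side sit N2-O9 at 1.25 Å at the start of the path, N2-O9 at 1.33 Å at the saddle and N2-O9 at 1.36 Å at the product end.

Now for the height of the step. Numbers mean gas-phase electronic energy, counted from the complex of the two partners. Geometries and energies are those of the neural network potential OrbMol v2. The potential imitates ωB97M-V with def2-TZVPD. A small network taught on like steps at the potential's target DFT level adjusted the electronic energies and left the geometries unchanged. The calculation arrives at a barrier that comes to 24.9 kcal/mol. The blind forecast of 19.0 kcal/mol for the barrier proved 5.9 kcal/mol too low. For the step as a whole there is an energy of reaction of 15.4 kcal/mol from start to end of the path, the products staying together as one complex. A single arrangement and conformer of the partners was followed, and a lower one is not ruled out. Zero-point energy is not part of the electronic energies, and a hydrogen moves in this step.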